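`CC[N+:4](=[CH2:8])[O-:2].FC(F)(F)[C:3]1=[CH:6]CCC1`

Which bonds change when this nitrone meets this alkene, and how high is the barrier?

Start with the ring of five atoms in which the bonds change at the transition state: O2, N4, C8, C6 and C3. Three of them come from the nitrone and two from the alkene. Here is the reaction as drawn: `CC[N+:4](=[CH2:8])[O-:2].FC(F)(F)[C:3]1=[CH:6]CCC1>>CC[N:4]1[CH2:8][C@@H:6]2CCC[C@:3]2(C(F)(F)F)[O:2]1`. The step drawn here, read from left to right, is a 1,3-dipolar cycloaddition of a nitrone to an alkene. The ring that holds the reacting double bond sits under the dipole's middle atom, and the group on that ring's reacting carbon points away from that atom.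

Now take the drawing atom by atom. In `[CH2:8]=[N+:4]([O-:2])CC`, N4 carries the ethyl group and a formal positive charge, O2 carries a formal negative charge, and C8 is a methylene end joined to N4 by a double bond. In `FC(F)(F)[C:3]1=[CH:6]CCC1`, the double bond runs between C3 and C6 inside a carbon ring of five atoms; C3 bears the trifluoromethyl group, while C6 bears one hydrogen.

Two new bonds form, C8-C6 and O2-C3. C6-C3 drops to a single bond, and C8-N4 drops to a single bond as well. In `CC[N:4]1[CH2:8][C@@H:6]2CCC[C@:3]2(C(F)(F)F)[O:2]1`, the atoms O2, N4, C8, C6 and C3 make up a new ring, fused to the carbon ring through C6-C3. N4 keeps the ethyl group, C3 keeps the trifluoromethyl group, and the drawing shows no formal charges.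

Now we can follow the path. For what follows, energies are given in electronic energy at B3LYP-D3(BJ)/def2-SVP in the gas phase and a barrier is counted from the complex of the two partners, unless something else is named, and the bond orders are of Wiberg's kind, in the IAO basis.

The distances to watch are those of the two new bonds, C8-C6 and O2-C3: once 2% of the stretch of the path in which the bonds change lies behind, the electronic energy at B3LYP-D3(BJ)/def2-SVP in the gas phase has come to 4.5 kcal/mol above the complex of the two partners; C8-C6 measures 2.76 Å (bond order 0.05), O2-C3 measures 2.55 Å (0.05).

How high does the climb go? The calculation gives a barrier that comes to 14.6 kcal/mol in electronic energy above the complex of the two partners at B3LYP-D3(BJ)/def2-SVP in the gas phase, and beside it stands a barrier that comes to 18.9 kcal/mol in electronic energy above the complex of the two partners at ωB97M-V/def2-TZVP//B3LYP-D3(BJ)/def2-SVP in the gas phase.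

Where does the transition state lie? 49% of the stretch of the path in which the bonds change lies before the transition state.

What do C8-C6 and O2-C3 measure at that point? Once 49% of the stretch of the path in which the bonds change lies behind, the electronic energy at B3LYP-D3(BJ)/def2-SVP in the gas phase has come to 14.6 kcal/mol above the complex of the two partners; C8-C6 measures 2.11 Å (bond order 0.44), O2-C3 measures 2.14 Å (0.32).

Does the transition state count as early or late? Judged by how far the bond changes have come at the transition state, 39% on average (under 40% early, over 60% late), the transition state is early; the per cent of the stretch says where it lies on the way, which is another measure.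

Now look again at the atoms of the ring, at C8-C6 and O2-C3: once 100% of the stretch of the path in which the bonds change lies behind, the electronic energy at B3LYP-D3(BJ)/def2-SVP in the gas phase has come to 15.9 kcal/mol below the complex of the two partners; C8-C6 measures 1.57 Å (bond order 0.96), O2-C3 measures 1.56 Å (0.87).

The path goes on beyond the point at 100% of that stretch: the energy there is still 7.7 kcal/mol above the minimum at the product end of the path. The step has a -23.6 kcal/mol reaction energy in electronic energy between the minima at the two ends of the path at B3LYP-D3(BJ)/def2-SVP in the gas phase.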